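Look at the two molecules as drawn, class. In `c1cc([C:4]#[N+:2][S-:9])ccc1C1CC1` the chain C4, N2, S9 runs from carbon through nitrogen to sulfur. C4 carries a benzene ring, and that ring has a cyclopropyl group at its para position. N2 bears the formal positive charge, S9 the formal negative one. In `Br[C:8]#[CH:1]` a triple bond joins C8, which carries the bromine, to C1, which carries one hydrogen. What does the reaction make of them? Here it is: `c1cc([C:4]#[N+:2][S-:9])ccc1C1CC1.Br[C:8]#[CH:1]>>Br[c:8]1[s:9][n:2][c:4](-c2ccc(C3CC3)cc2)[cH:1]1`. Two new bonds are drawn, C4-C1 and S9-C8. The product holds a five-membered ring. As drawn, from left to right, this step is a 1,3-dipolar cycloaddition of a nitrile sulfide to an alkyne.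

How high is the saddle point on this path? From where do you count it, and does the number stay put when you change the level or add a solvent model? Unless something else is named, an energy here is an electronic energy at ωB97M-V/def2-TZVP on geometries from B3LYP-D3(BJ)/def2-SVP in the gas phase, and a barrier is counted from the separated molecules. For this step the calculation finds a barrier of 12.0 kcal/mol in electronic energy above the separated molecules at ωB97M-V/def2-TZVP//B3LYP-D3(BJ)/def2-SVP in the gas phase.

Is that the barrier? It is one of them. The two molecules also meet in a complex at the reactant end of the path, and that minimum gives you a second zero. The same saddle point then carries a barrier of 16.4 kcal/mol in electronic energy above the complex of the two partners at ωB97M-V/def2-TZVP//B3LYP-D3(BJ)/def2-SVP in the gas phase. And at the level that made the geometries? Counted from the complex of the two partners the barrier in electronic energy at B3LYP-D3(BJ)/def2-SVP in the gas phase is 5.6 kcal/mol higher than counted from the separated molecules. One caution: in a basis of this size each partner borrows the other's basis functions once the two are close, which lowers the complex and the transition state by a few kcal/mol against the separated molecules (basis-set superposition).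

Now hold the geometries fixed and change the method alone. What does each level give? On the geometries optimised at B3LYP-D3(BJ)/def2-SVP, the saddle point's and those of the minima on both sides, the barrier in electronic energy above the separated molecules in the gas phase comes to 8.1 kcal/mol at B3LYP-D3(BJ)/def2-SVP, 7.9 kcal/mol at PBE0-D3(BJ)/def2-SVP, 9.4 kcal/mol at PBE0-D3(BJ)/def2-TZVP and 12.0 kcal/mol at ωB97M-V/def2-TZVP. Change the functional alone, and set against B3LYP-D3(BJ)/def2-SVP, PBE0-D3(BJ)/def2-SVP//B3LYP-D3(BJ)/def2-SVP moves the barrier, counted from the separated molecules, by 0.2 kcal/mol, which counts as about the same, both in electronic energy in the gas phase. Change the basis set as well, and set against B3LYP-D3(BJ)/def2-SVP, PBE0-D3(BJ)/def2-TZVP//B3LYP-D3(BJ)/def2-SVP raises the barrier, counted from the separated molecules, by 1.3 kcal/mol, both in electronic energy in the gas phase.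

Last come the continuum models. Does surrounding the molecules with one move the number? Going from the gas phase to a conductor-like polarizable continuum model of acetonitrile at B3LYP-D3(BJ)/def2-SVP, in electronic energy, raises the barrier, counted from the separated molecules, by 2.2 kcal/mol, and going from the gas phase to the SMD (solvation model based on density) continuum model of acetonitrile at B3LYP-D3(BJ)/def2-SVP, in electronic energy, raises the barrier, counted from the separated molecules, by 1.6 kcal/mol. Now swap in the other solvent. Going from the gas phase to a conductor-like polarizable continuum model of toluene at B3LYP-D3(BJ)/def2-SVP, in electronic energy, raises the barrier, counted from the separated molecules, by 1.2 kcal/mol, and going from the gas phase to the SMD (solvation model based on density) continuum model of toluene at B3LYP-D3(BJ)/def2-SVP, in electronic energy, raises the barrier, counted from the separated molecules, by 1.4 kcal/mol.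

Where does the step lead? The path shows a reaction energy of -77.9 kcal/mol in electronic energy between the minima at the two ends of the path at B3LYP-D3(BJ)/def2-SVP in the gas phase. The step has a reaction energy of -85.3 kcal/mol in electronic energy between the minima at the two ends of the path at ωB97M-V/def2-TZVP//B3LYP-D3(BJ)/def2-SVP in the gas phase.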